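The forecaster's first thought went to the five-membered ring and to the nitrogen pair sitting inside it. The step on the page runs like this: `COC[C:8]1(COC)[N:5]=[N:7][CH2:2][S:6]1>>COC[C-:8](COC)[S+:6]=[CH2:2].[N:5]#[N:7]`. The step drawn here, read from left to right, is a loss of dinitrogen from a 2,5-dihydro-1,3,4-thiadiazole to a reactive thiocarbonyl ylide, which goes on to a thiirane in the Barton-Kellogg olefination.

The drawing can be read atom by atom. The ring holds C8, N5, N7, C2 and S6, with a double bond between N5 and N7, and S6 is bonded to both carbons. C8 is a quaternary ring carbon carrying two methoxymethyl groups, while C2 is a plain methylene. Two bonds break as drawn, C2-N7 and N5-C8. The nitrogen-nitrogen double bond becomes the triple bond of dinitrogen. C2-S6 rises to a double bond, and the unit left behind has a formal positive charge on S6 and a formal negative charge on C8.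

The forecaster reasoned that the two carbon-nitrogen single bonds would be cleaved together. The forecaster argued that opening two sigma bonds at once should cost a real price in energy. The forecaster guessed a figure for the barrier from the type of ring alone. The forecaster judged that the two breaking bonds would differ. It reasoned that ylide character at C8 should be spread over the more substituted centre. The forecaster concluded that N5-C8 should be the longer bond at the transition state, with C2-N7 the shorter one. It pictured a transition state that would look central, neither clearly early nor clearly late.

Now the energies. Barriers are counted from the minimum at the reactant end of the path; unless something else is named they are given in electronic energy, in the gas phase, at ωB97M-V/def2-TZVP//B3LYP-D3(BJ)/def2-SVP. The whole step comes with a 0.9 kcal/mol reaction energy in electronic energy between the minima at the two ends of the path at ωB97M-V/def2-TZVP//B3LYP-D3(BJ)/def2-SVP in the gas phase. For the climb, the calculation gives a barrier in electronic energy above the minimum at the reactant end of the path at ωB97M-V/def2-TZVP//B3LYP-D3(BJ)/def2-SVP in the gas phase that comes to 29.3 kcal/mol. The blind forecast of 28.0 kcal/mol for the barrier in electronic energy above the minimum at the reactant end of the path at ωB97M-V/def2-TZVP//B3LYP-D3(BJ)/def2-SVP in the gas phase came out 1.3 kcal/mol too low, which counts as a hit.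

Next come the two bonds that break. Take C2-N7: the starting ring has a C2-N7 distance of 1.47 Å at the reactant end of the path, and the optimised saddle point has a C2-N7 distance of 1.95 Å at the transition state. The forecast of 1.90 Å for C2-N7 came out 0.05 Å too short, which counts as a hit. Across the ring, the computed structures have an N5-C8 distance of 1.48 Å at the reactant end of the path and then an N5-C8 distance of 2.05 Å at the transition state. The forecast of 2.20 Å for N5-C8 came out 0.15 Å too long, which counts as a hit.

Lengths tell one part of the story, and the electrons in the bonds tell another. Bond orders are Wiberg bond orders in the IAO basis and charges are IAO charges, at B3LYP-D3(BJ)/def2-SVP. The saddle point has C2-N7 with a bond order of 0.52 at the transition state and N5-C8 with a bond order of 0.45. The same structure has N7-N5 with a bond order of 2.45, C2-S6 with a bond order of 1.21 and C8-S6 with a bond order of 1.17.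

How far has each breaking bond come at that point? C2-N7 has covered 49% of the way to its product bond order, and N5-C8 has covered 54% of the way to its product bond order. On average the two breaking bonds stand at 52% of their change in bond order, with a synchronicity of 0.95 at the transition state. Along the path the bonds change in one stage. The blind forecast that the transition state would be central holds: the transition state is central.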